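Study notes, one step to keep straight: `C[CH:3]=[C:6]=O.C/[CH:8]=[N:1]\N>>C[CH:3]1[C:6](=O)[N:1](N)[CH:8]1C`. Groups at the reacting atoms, as drawn: in methylketene `C[CH:3]=[C:6]=O`, C3 bears a methyl group and one hydrogen, and its neighbour C6 bears a double-bonded oxygen and no hydrogen. In acetaldehyde hydrazone `C/[CH:8]=[N:1]\N`, C8 bears a methyl group and one hydrogen, and N1 bears an amino group. A carbon-carbon bond forms, a carbon-nitrogen bond forms, a carbon-carbon double bond becomes a single bond and a carbon-nitrogen double bond becomes a single bond: this pattern the step shares with the other members of its class, steps that start from two molecules, all from a public data set, all recomputed at one level. The class takes in which changing bonds share an atom and leaves out all else in a structure; in size the members go up to 10 non-hydrogen atoms.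

Now the atoms. C8-C3 forms between the two carbons that carry the methyl groups, and N1-C6 forms between the hydrazone nitrogen and the carbonyl carbon of the ketene. The remaining two changes sit in the double bonds of the two molecules: C3-C6 drops to a single bond in the ketene, and C8-N1 drops to a single bond in the hydrazone. At the saddle point C3, C6, N1 and C8 form a ring of four atoms. New in the product `C[CH:3]1[C:6](=O)[N:1](N)[CH:8]1C` is a four-membered lactam ring: C6 is its carbonyl carbon, N1 is an amide nitrogen that bears the amino group, and C3 and C8 are ring carbons with a methyl group and one hydrogen each.

The two barriers are taken from the separated molecules; one level serves throughout, B3LYP-D3(BJ)/def2-SVP, for geometries and harmonic frequencies too; free energies are for ideal gases at 1 atm each, 298.15 K; in this class two molecules meet at the saddle point. A Gibbs free energy of activation adds to the electronic barrier the changes in zero-point energy, thermal enthalpy and, times minus the temperature, entropy. The electronic barrier of this step, 24.9 kcal/mol, becomes 39.8 kcal/mol in free energy: the correction amounts to +14.9 kcal/mol. By itself the entropy term is +14.3 kcal/mol: two molecules that moved freely are one unit at the saddle point, and that motion is now vibration. Four in five of 82 counted steps of the class show a correction from +12.1 kcal/mol to +14.4 kcal/mol, median +13.4 kcal/mol; this step's correction lies over that range. To estimate a further step of this class, add 13.4 kcal/mol to its electronic barrier and expect to be within 1.3 kcal/mol, as for at least four in five counted steps. The rule's answer for this step is 38.3 kcal/mol, the calculated barrier 39.8 kcal/mol; they part by 1.5 kcal/mol: outside the margin.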